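`CC[n:1]1[n:3][c:5](-c2ccc(OC)cc2)[o:8][c:9]1=O`

A: The bonds to name are C5-O8 and N1-C9, in this step: `CC[n:1]1[n:3][c:5](-c2ccc(OC)cc2)[o:8][c:9]1=O>>CC[N-:1][N+:3]#[C:5]c1ccc(OC)cc1.O=[C:9]=[O:8]`.

B: What happens to each of them?

A: Both break, and no new pair of atoms is joined.

B: Read the reactant for me.

A: `CCn1nc(-c2ccc(OC)cc2)oc1=O` is a five-membered ring, with an ethyl group on one nitrogen and a methoxyphenyl group on the ring carbon between the second nitrogen and the ring oxygen. Its other ring carbon carries the carbonyl oxygen.

B: And the fragments?

A: C9 departs with O8 and the carbonyl oxygen as `O=[C:9]=[O:8]`. C9-O8 rises to a double bond, and N3-C5 to a triple bond. The remainder is `CC[N-:1][N+:3]#[C:5]c1ccc(OC)cc1`, with a formal negative charge on N1 and a formal positive charge on N3.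

A: As drawn, from left to right, this step is a loss of carbon dioxide from a 1,3,4-oxadiazol-2(3H)-one to a nitrile imine.

B: Then the open questions. How high is the saddle point between those structures? From which starting point is that height counted? What happens to the number when the level of theory changes, and when a continuum replaces the empty surroundings?

A: Take them in turn, beginning with the convention. Barriers are counted from the reactant at its lowest located minimum; unless something else is named they are given in electronic energy, in the gas phase, at ωB97M-V/def2-TZVP//B3LYP-D3(BJ)/def2-SVP. The calculation places the saddle point at a barrier of 58.2 kcal/mol above the reactant at its lowest located minimum, in electronic energy at ωB97M-V/def2-TZVP//B3LYP-D3(BJ)/def2-SVP in the gas phase.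

B: The reactant here is one molecule, with no partner to separate from. Is there a further starting point?

A: There is the end of the path itself. Counted from there, the saddle point has a barrier of 58.2 kcal/mol above the minimum at the reactant end of the path, in electronic energy at ωB97M-V/def2-TZVP//B3LYP-D3(BJ)/def2-SVP in the gas phase.

B: Those numbers rest on one set of geometries. Keep the geometries and swap the energy method: what then?

A: On the geometries optimised at B3LYP-D3(BJ)/def2-SVP, the saddle point's and those of the minima on both sides, the barrier in electronic energy above the reactant at its lowest located minimum in the gas phase comes to 53.0 kcal/mol at B3LYP-D3(BJ)/def2-SVP, 53.2 kcal/mol at B3LYP-D3(BJ)/6-31G(d), 55.9 kcal/mol at M06-2X/6-311+G(d,p), 57.1 kcal/mol at PBE0-D3(BJ)/def2-TZVP and 58.2 kcal/mol at ωB97M-V/def2-TZVP.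

B: Set each against the level that produced the geometries.

A: With B3LYP-D3(BJ)/def2-SVP as the reference, B3LYP-D3(BJ)/6-31G(d)//B3LYP-D3(BJ)/def2-SVP moves the barrier, counted from the reactant at its lowest located minimum, by no more than 0.2 kcal/mol, which counts as about the same, in electronic energy in the gas phase.

B: Which comes next?

A: With B3LYP-D3(BJ)/def2-SVP as the reference, M06-2X/6-311+G(d,p)//B3LYP-D3(BJ)/def2-SVP gives a barrier, counted from the reactant at its lowest located minimum, that is 2.9 kcal/mol higher, in electronic energy in the gas phase.

B: And the remaining one?

A: With B3LYP-D3(BJ)/def2-SVP as the reference, PBE0-D3(BJ)/def2-TZVP//B3LYP-D3(BJ)/def2-SVP gives a barrier, counted from the reactant at its lowest located minimum, that is 4.1 kcal/mol higher, in electronic energy in the gas phase.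

B: Now a continuum around the molecule, at the level of the geometries. Start with one solvent under its first model.

A: Going from the gas phase to a conductor-like polarizable continuum model of toluene at B3LYP-D3(BJ)/def2-SVP, in electronic energy, lowers the barrier, counted from the reactant at its lowest located minimum, by 3.0 kcal/mol.

B: And under its second model?

A: Going from the gas phase to the SMD (solvation model based on density) continuum model of toluene at B3LYP-D3(BJ)/def2-SVP, in electronic energy, lowers the barrier, counted from the reactant at its lowest located minimum, by 2.4 kcal/mol.

B: Then the other solvent, with the same two models.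

A: Going from the gas phase to a conductor-like polarizable continuum model of acetonitrile at B3LYP-D3(BJ)/def2-SVP, in electronic energy, lowers the barrier, counted from the reactant at its lowest located minimum, by 5.6 kcal/mol.

B: And its second model?

A: Going from the gas phase to the SMD (solvation model based on density) continuum model of acetonitrile at B3LYP-D3(BJ)/def2-SVP, in electronic energy, lowers the barrier, counted from the reactant at its lowest located minimum, by 4.7 kcal/mol.

B: Where does the step lead in energy?

A: The step carries a 42.8 kcal/mol reaction energy between the minima at the two ends of the path, in electronic energy at B3LYP-D3(BJ)/def2-SVP in the gas phase. The path shows a 48.7 kcal/mol reaction energy between the minima at the two ends of the path, in electronic energy at ωB97M-V/def2-TZVP//B3LYP-D3(BJ)/def2-SVP in the gas phase.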